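Two groups sit on the ring of `C[c:9]1[n:5][n:2][n:8](-c2ccccc2C=O)[n:4]1>>C[C:9]#[N+:4][N-:8]c1ccccc1C=O.[N:5]#[N:2]`: a methyl group on C9 and a phenyl ring on N8. That phenyl ring carries a formyl group on the carbon next to the one bonded to N8. The step drawn here, read from left to right, is a loss of dinitrogen from a 2,5-disubstituted tetrazole to a nitrile imine.

What does the ring of `C[c:9]1[n:5][n:2][n:8](-c2ccccc2C=O)[n:4]1` consist of? It has five atoms, one carbon and four nitrogens. Going round, they run C9, N5, N2, N8, N4 and back to C9. C9 therefore stands between N5 and N4, and N8 stands between N2 and N4. N5, N2 and N4 carry no substituent, and the drawn structure carries no formal charge.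

Which bonds must break? Two ring bonds do: C9-N5 breaks and N8-N2 breaks. These two bonds flank the pair N5 and N2, and that pair departs as `N#N`. No bond forms between atoms that were apart in the reactant.

What is new in the products? The ring is gone, and `C[C:9]#[N+:4][N-:8]c1ccccc1C=O` is an open chain. In it, C9 bears the methyl group and a triple bond to N4. N4 carries a positive formal charge and stays joined to N8. N8 carries a negative formal charge and bears the phenyl ring. In `[N:5]#[N:2]`, N2 and N5 share a triple bond and bear nothing else.

Which parts stand apart from the change? The methyl group, the phenyl ring and the formyl group appear on both sides of the arrow as drawn.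

Electronic energies in the gas phase, barriers from the reactant at its lowest located minimum; both levels on geometries from B3LYP-D3(BJ)/def2-SVP. +8.6 kcal/mol: by so much this step's barrier moves from B3LYP-D3(BJ)/def2-SVP, 37.5 kcal/mol, to ωB97M-V/def2-TZVP, 46.1 kcal/mol. Over 125 steps of the class, computed alike, that change has a median of +7.9 kcal/mol; its middle eight tenths run from +6.8 kcal/mol to +9.0 kcal/mol: this step lies inside that span. A next step of this class computed alike: its barrier at B3LYP-D3(BJ)/def2-SVP plus the class's median, give or take 1.1 kcal/mol, is what to expect at ωB97M-V/def2-TZVP: it held in eight of ten or more of these steps. On this step itself 37.5 kcal/mol with the median added gives 45.4 kcal/mol, 0.7 kcal/mol from the 46.1 kcal/mol at ωB97M-V/def2-TZVP: within that allowance.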